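In `CC[O:1][C@@:4]1(COC(=O)OC)[N:8]=[N:5]1>>CC[O:1][C:4]COC(=O)OC.[N:8]#[N:5]`, the bonds to be broken are C4-N8 and C4-N5, and the drawing makes no new bond between atoms that were apart.

As drawn, from left to right, this step is a loss of dinitrogen from a diazirine to a carbene.

What is the reactant? `CC[O:1][C:4]1(COC(=O)OC)[N:8]=[N:5]1` holds a three-membered ring of C4, N8 and N5, with a double bond between N8 and N5. Each of these nitrogens is bonded only to C4 and to the other nitrogen.

What sits at C4 beyond the ring? Two substituents: an ethoxy group, attached through O1, and a methylene carbon bonded to the oxygen of a methyl carbonate group.

What becomes of the nitrogens? With C4-N8 and C4-N5 broken, N8 and N5 stand as a molecule of their own, `N#N`, joined by a triple bond.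

What is left at C4? In `CC[O:1][C:4]COC(=O)OC`, C4 has two neighbours, O1 and the methylene carbon, and bears no formal charge. This atom is the carbene centre.

Every structure stays as optimised in the gas phase; a solvent model changes the energy alone; a barrier is counted from the reactant at its lowest located minimum; one level serves throughout, B3LYP-D3(BJ)/def2-SVP, and the energies are electronic. From a conductor-like polarizable continuum model of acetonitrile to the SMD (solvation model based on density) continuum model of acetonitrile this step's barrier goes from 24.0 kcal/mol to 24.4 kcal/mol, a shift of +0.4 kcal/mol with the change of model. Looking at all 105 counted steps of this class, the shift of the barrier has +0.6 kcal/mol as its median and +0.1 kcal/mol to +1.0 kcal/mol as the span of eight in ten; this step, itself counted, lies within that span. Where a further step of this class comes in, to get the barrier in the SMD model of acetonitrile, add 0.6 kcal/mol to the one in the conductor-like model of acetonitrile; the margin that goes with the estimate is 0.5 kcal/mol, the span's greatest distance from the median; no error of a continuum model is in that margin, only the spread of the shift; more than half of the median shift is margin here (0.5 kcal/mol of 0.6 kcal/mol): the direction carries to a further step, the size much less so. Carried out on this step, the rule gives 24.0 kcal/mol plus 0.6 kcal/mol, that is 24.6 kcal/mol, while the SMD model of acetonitrile gives 24.4 kcal/mol, and that leaves 0.2 kcal/mol, inside the margin; the barrier in the conductor-like model of acetonitrile, left as it is, lies 0.4 kcal/mol from the value computed in the SMD model of acetonitrile.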